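Formic acid, `O[CH:6]=[O:9]`, carries a hydroxyl group and a hydrogen on C6, the carbon doubly bonded to O9. The second molecule, the enol `C[C:5](O)=[C:3](C)C`, carries a hydroxyl group and a methyl group on C5 and two methyl groups on C3, and these two carbons share the double bond. Neither C5 nor C3 bears a hydrogen. The product drawn for this pair is `C[C@@:5]1(O)[C@H:6](O)[O:9][C:3]1(C)C`.

The steps classed with this one are steps that start from two molecules, taken from a public data set and computed anew; they share one pattern of bonds with it: a carbon-carbon bond forms, a carbon-oxygen bond forms, a carbon-carbon double bond becomes a single bond and a carbon-oxygen double bond becomes a single bond. The class takes in which changing bonds share an atom and leaves out all else in a structure; in size the members go up to 10 non-hydrogen atoms.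

Which bonds change, and between which atoms? Two bonds form. C5-C6 is a new bond between the enol carbon with the hydroxyl group and the acid carbon. C3-O9 is a new bond between the enol carbon with the two methyl groups and the acid's doubly bonded oxygen. C5-C3 drops to a single bond, and C6-O9 drops to a single bond.

What is new in the product? It holds a four-membered ring of C5, C6, O9 and C3, with O9 as its one oxygen, lying between C6 and C3. C5 now bears its hydroxyl and methyl groups on a ring carbon next to C6, and C6 bears a hydroxyl group and a hydrogen. C3 bears two methyl groups and the ring oxygen.

Both barriers are electronic energies in the gas phase, counted from the separated molecules, on geometries from B3LYP-D3(BJ)/def2-SVP.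

From B3LYP/def2-SVP to B3LYP-D3(BJ)/def2-SVP this step's barrier goes from 54.1 kcal/mol to 47.6 kcal/mol: by -6.5 kcal/mol. Over 193 steps of the class, computed alike, that change has a median of -5.7 kcal/mol; its middle eight tenths run from -7.1 kcal/mol to -4.8 kcal/mol: this step lies inside that span. For a next step of this class computed alike, add the class's median to its barrier at B3LYP/def2-SVP and allow 1.4 kcal/mol either way for the barrier at B3LYP-D3(BJ)/def2-SVP: of the steps counted, eight of ten or more bear that out. 6.5 kcal/mol is this step's miss with nothing added, 0.8 kcal/mol its miss with the median added (54.1 kcal/mol gives 48.4 kcal/mol, against 47.6 kcal/mol at B3LYP-D3(BJ)/def2-SVP); the second is within the allowance. This step is itself among the 193 steps counted.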